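`N[C:1](C/[CH:3]=[CH:2]\N)=[O:6]`

Notes to self, one-change pair. The ring in which the bonds change has four atoms: C1, C3, C2 and O6. In `N[C:1](C/[CH:3]=[CH:2]\N)=[O:6]>>N[C@@:1]12C[C@@H:3]1[C@H:2](N)[O:6]2` the amide carbon C1 and its oxygen O6 meet the alkene carbons C3 and C2. C1-C3 forms and C2-O6 forms. C2-C3 drops to a single bond and C1-O6 drops to a single bond. The methylene group between C1 and C3 stays as it is, so the product carries a three-membered carbon ring sharing the C1-C3 edge with the four-membered ring that holds the oxygen.

What is changed: the group on C2. The amino member starts from `N/[CH:2]=[CH:3]\C[C:1](N)=[O:6]` and the hydroxy member from `N[C:1](=[O:6])C/[CH:3]=[CH:2]\O`. C2 is itself a reacting atom, the one that takes up the new bond to O6. Everything else in the two molecules is identical.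

Questions to keep open. How high is each barrier? Which of the two new bonds has come further at each transition state? How long are they? Where does the step end?

Conventions for the energies: the level is ωB97M-V/def2-TZVP//B3LYP-D3(BJ)/def2-SVP in the gas phase and the energies are given in electronic energy, unless something else is named; a barrier is counted from the minimum at the reactant end of the path. For the barriers, the calculation gives that going from the amino member to the hydroxy member lowers the barrier in electronic energy above the minimum at the reactant end of the path at ωB97M-V/def2-TZVP//B3LYP-D3(BJ)/def2-SVP in the gas phase by 2.3 kcal/mol, from 70.9 kcal/mol to 68.6 kcal/mol.

Now the transition states. On wording, bond orders are Wiberg bond orders in the IAO basis, at B3LYP-D3(BJ)/def2-SVP. The varied group stands on C2. The bond to ask about at the start is C2-O6. In the calculation, C2-O6 at the transition state of the hydroxy member, 1.56 Å, is shorter than that bond at the transition state of the amino member, 1.64 Å. Next the other new bond, across the ring from the varied group: the calculation gives that C1-C3 at the transition state of the hydroxy member, 2.14 Å, is longer than that bond at the transition state of the amino member, 2.08 Å.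

Which new bond has come further in each member? For the amino member, C2-O6 is further along than C1-C3 at the transition state of the amino member. For the hydroxy member, C2-O6 is further along than C1-C3 at the transition state of the hydroxy member.

How evenly do the bonds change? By the calculation, the synchronicity at the transition state of the amino member, 0.71, is larger than that at the transition state of the hydroxy member, 0.59. How much of the bond making is done on average? Here the mean share of their change in bond order that the two forming bonds have made at the transition state of the amino member, 57%, and that at the transition state of the hydroxy member, 57%, are about the same. As for the place on the path, the transition state is central in both members.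

Where does the step end? The calculation gives that the reaction energy in electronic energy between the minima at the two ends of the path at ωB97M-V/def2-TZVP//B3LYP-D3(BJ)/def2-SVP in the gas phase for the amino member, 48.0 kcal/mol, and that for the hydroxy member, 48.0 kcal/mol, are about the same.

Which distance at the transition state goes along with the barrier in this pair?

In this pair the lower barrier in electronic energy above the minimum at the reactant end of the path at ωB97M-V/def2-TZVP//B3LYP-D3(BJ)/def2-SVP in the gas phase goes with the shorter C2-O6 distance at the transition state.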